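`C[CH:9](C)[CH2:2][N:4]([CH:6]=O)[NH2:1]`

Which bonds have to be made and broken among C9, H1, C2 and N1? Read them off the reaction as drawn: `C[CH:9](C)[CH2:2][N:4]([CH:6]=O)[NH2:1]>>[H]/[N:1]=[N+:4](\[CH:6]=O)[CH2-:2].C[CH2:9]C`. A carbon-hydrogen bond forms, a carbon-carbon bond breaks, a hydrogen-nitrogen bond breaks and a nitrogen-nitrogen single bond becomes a double bond: this step and the other members of its class, steps that start from one molecule, taken from a public data set and computed anew, share this pattern of bonds. In the steps of one class the same bonds change and the same ones share an atom; the members have at most 10 non-hydrogen atoms.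

Start with the one molecule on the left, `C[CH:9](C)[CH2:2][N:4]([NH2:1])[CH:6]=O`. N4 is a nitrogen with three neighbours: N1, which carries two hydrogens, one of them H1; C6, the carbon of a formyl group; and C2, a methylene carbon. C2 is bonded in turn to C9, and C9 bears two methyl groups and one hydrogen. What has to happen at these atoms? H1 leaves N1 and ends on C9: N1-H1 breaks and C9-H1 forms. C9-C2 breaks in the same step. What does C9 bear now? It has H1 in place of C2, and with its two methyl groups and its own hydrogen it is the middle carbon of propane, `CCC`. What is new in the other product, `[H]/[N:1]=[N+:4](/[CH2-:2])[CH:6]=O`? N4-N1 rises to a double bond, N1 bears one hydrogen, N4 carries a formal positive charge, and C2, a methylene end, carries a formal negative charge. At the saddle point, five of the six named atoms form a ring, and the sixth lies outside it.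

On geometries from B3LYP-D3(BJ)/def2-SVP throughout: electronic energies in the gas phase, with barriers from the minimum at the reactant end of the path. +1.1 kcal/mol: by so much this step's barrier moves from M06-2X/def2-TZVP, 91.9 kcal/mol, to ωB97M-V/def2-TZVP, 93.0 kcal/mol. In its class, 57 steps computed alike, the same change comes to 0.0 kcal/mol in the median and to between -0.5 kcal/mol and +0.4 kcal/mol in eight of ten: this step lies over the upper end of that span. A small median move, 0.0 kcal/mol: the allowance is what to mind; for a next step of this class computed alike, add the class's median to its barrier at M06-2X/def2-TZVP and allow 0.5 kcal/mol either way for the barrier at ωB97M-V/def2-TZVP: in the class itself that held for eight of ten or more of the steps. Taken as it is, this step's barrier at M06-2X/def2-TZVP misses the one at ωB97M-V/def2-TZVP by 1.1 kcal/mol; the sum with the median, 91.9 kcal/mol, is 1.1 kcal/mol off, outside the allowance. This step is itself among the 57 steps counted.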